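Start with what sits on the reacting atoms, and read it off the drawing: `c1coc([N+:3]([CH-:1][CH:4]=[CH2:6])=[CH2:8])c1>>c1coc([N:3]2[CH:1]=[CH:4][CH2:6][CH2:8]2)c1`. What does N3 carry? Three things: the furan ring, joined through the ring carbon next to the furan oxygen, then C8, and then C1. As drawn, from left to right, this step is a 1,5-electrocyclisation of a C-vinyl azomethine ylide.

Now look closer at the left-hand molecule, `[CH2:6]=[CH:4][CH-:1][N+:3](=[CH2:8])c1ccco1`. It bears a formal positive charge on N3 and a formal negative charge on C1. N3 is drawn with a double bond to C8 and a single bond to C1. C8 is a methylene end, with two hydrogens on it. C1 carries one hydrogen and the vinyl group. The inner carbon of that vinyl group is C4, with one hydrogen, and its outer carbon, C6, is a second methylene end. Where are the substituents, then? Along the chain from C8 through N3 and C1 to C6, the one group that is neither a chain atom nor a hydrogen is the furan ring, and it stands on N3. The four carbons C1, C4, C6 and C8 bear hydrogens alone.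

Turn to the right-hand molecule, `C1=CN(c2ccco2)CC1`. It carries no formal charges. It holds a five-membered ring of one nitrogen and four carbons, and the furan ring is still there on the nitrogen.

Which bonds change on the way across? The two methylene ends meet: C8-C6 forms, a new bond, and this closes the ring. That is the one bond that forms, and none breaks. Three drawn bonds change their order. N3-C8 drops to a single bond. C4-C6 drops to a single bond as well. C1-C4 rises to a double bond.

What do you find when you walk round the new ring? You pass N3, C1, C4, C6 and C8 and come back to N3. The double bond of the product lies between C1 and C4, and C1 is the ring carbon joined to N3. C6 and C8, the former methylene ends, each keep their two hydrogens and now stand side by side in the ring.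

A bond's progress is the share made of its change in Wiberg bond order from end to end of the path; the energies, electronic, in the gas phase, at B3LYP-D3(BJ)/def2-SVP, count from the minimum at the reactant end of the path. The step has a barrier of 7.0 kcal/mol and a reaction energy of -45.3 kcal/mol. At the saddle point C8-C6 measures 2.51 Å (bond order 0.43). 29%: so far the forming bond has come at the saddle point; over 95 steps of the class, computed alike, the median is 31%, and the middle eight tenths run from 30% to 33%: this step lies at the lower edge of that span, within a point of its end. Halved at the median of their reaction energies, -40.9 kcal/mol, these steps show a median of 31% at the saddle points of the more downhill half and of 32% in the other half: within a point of each other: in this class the two halves do not part; this step is of the more downhill half. The 154 classes computed alike, cut in three by their median reaction energies: in the most downhill third (-108.0 kcal/mol to -35.0 kcal/mol) the classes' saddle points lie at a median of 26%, in the middle third at 39%, in the third at the uphill end (-10.0 kcal/mol to +38.3 kcal/mol) at 51%; this step's class, at -40.9 kcal/mol, is of the first third; for related steps textbooks know this direction, the more downhill the earlier the saddle point, as the Hammond postulate. Eight of ten or more of the steps of this step's class keep within 2 points of its median; allow for as much on a next step of the class.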